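The 3-chlorophenyl member: `C/[N:1]=[C:2](\C)[O:3][C:9](=O)c1cccc(Cl)c1>>C[N:1]([C:2](C)=[O:3])[C:9](=O)c1cccc(Cl)c1`

The 4-methoxyphenyl member: `COc1ccc([C:9](=O)[O:3]/[C:2](C)=[N:1]/C)cc1>>COc1ccc([C:9](=O)[N:1](C)[C:2](C)=[O:3])cc1`

Read from left to right, both reactions drawn here are of one class: each is a Mumm rearrangement.

What stays the same in both is the chain that reacts. N1 carries a methyl group and is double-bonded to C2. C2 carries a second methyl group and is single-bonded to O3, and O3 is single-bonded to C9, an aroyl carbonyl carbon. The carbonyl oxygen on C9 has no label and stays on C9.

The bond changes are identical in the two reactions. N1-C9 forms and O3-C9 breaks, which hands C9 over from O3 to N1. C2-O3 rises to a double bond, and C2-N1 drops to a single bond.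

The one thing changed is the aryl group, and it is bonded directly to C9, an atom that gains one bond and loses another. In the 3-chlorophenyl member the benzene ring has a chlorine at the meta position. In the 4-methoxyphenyl member it has a methoxy group at the para position. Those two ring substituents stand further off from the reacting atoms, and N1, C2 and O3 carry identical groups in both members.

Each product is an imide. In the 3-chlorophenyl member, N1 ends up with its methyl group, an acetyl group built from C2 and O3, and an aroyl group holding the 3-chlorophenyl ring. The 4-methoxyphenyl member gives the matching imide, with the 4-methoxyphenyl ring on C9.

The two barriers have the same kind of zero: the reactant at its lowest located minimum; the numbers compared are barriers at B3LYP-D3(BJ)/def2-SVP in the gas phase; gaps of 1.0 kcal/mol or less are left uncalled; each structure is optimised at B3LYP-D3(BJ)/def2-SVP, and the harmonic frequencies are computed on it at the same level; 298.15 K and 1 atm, ideal gas, are the conditions of the free energies.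

The barriers in electronic energy are 20.8 kcal/mol for the 3-chlorophenyl member and 21.9 kcal/mol for the 4-methoxyphenyl member: the two lie 1.1 kcal/mol apart, and the 3-chlorophenyl member has the lower barrier.

In free energy the barrier is 19.8 kcal/mol for the 3-chlorophenyl member and 20.6 kcal/mol for the 4-methoxyphenyl member; at 0.8 kcal/mol apart the two are too close to call.

From electronic energy to free energy the 3-chlorophenyl member's barrier moves by -1.0 kcal/mol and the 4-methoxyphenyl member's by -1.3 kcal/mol; with its sign, as the 4-methoxyphenyl member's barrier less the 3-chlorophenyl member's, the gap reads +1.1 kcal/mol and then +0.8 kcal/mol: a move of 0.3 kcal/mol.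

With 141 pairs of 117 reactions of this class counted, the same change of the kind of energy moves a barrier by 0.3 kcal/mol in the median and a pair's gap by 0.3 kcal/mol, sizes without sign; eight of ten gaps move by 0.6 kcal/mol or less; counted over the 74 pairs whose gap is called in electronic energy: the same order in free energy in 69, the other order in none, too close to call in 5; this pair is one of those counted.

If a further pair of this class is in question, the gap in free energy is estimated as the gap in electronic energy, plus or minus 0.6 kcal/mol in eight cases of ten; a barrier's own median move, 0.3 kcal/mol, does not exceed a gap's 0.3 kcal/mol; these numbers leave aside how near the harmonic treatment comes to the truth.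

Here the gap moves by 0.3 kcal/mol, which is within the allowance of 0.6 kcal/mol; the order of the two is called in electronic energy and too close to call in free energy.

How often such an estimate holds was counted on some computed cases of the class; for further cases it may hold less often.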